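A: Across `C[C:8](/[CH:4]=[C:1](/c1ccc(Br)cc1)[CH:3]=[CH2:6])=[C:5]=O>>C[C:8]1=[CH:4][C:1](c2ccc(Br)cc2)=[CH:3][CH2:6][C:5]1=O` one bond has to be made, C5-C6, and none has to be broken outright.

B: What becomes of the bonds along the chain?

A: They change order. C8-C4 and C1-C3 each rise to a double bond. C5-C8, C4-C1 and C3-C6 each drop to a single bond.

B: Walk me along the reactant, `C=C/C(=C\C(C)=C=O)c1ccc(Br)cc1`.

A: C5 carries the oxygen and is doubly bonded to it and to C8, a ketene unit. C8 also carries the methyl group. C4 bears one hydrogen, C1 carries the para-bromophenyl group, C3 bears one hydrogen, and C6 is a methylene end.

B: C5 and C6 are the two ends of that chain. How is the middle double bond drawn?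

A: The double bond C4-C1 is drawn with C8 and C3 on the same side, and the aryl group stands across from C8.

B: And the oxygen?

A: It stays on C5. In the product, C5 is a ketone carbon bonded to the oxygen, C8 and C6.

B: Describe the rest of the product.

A: The product, `C[C:8]1=[CH:4][C:1](c2ccc(Br)cc2)=[CH:3][CH2:6][C:5]1=O`, is a ring of six carbons. C8 keeps its methyl group and is now doubly bonded to C4. C1 keeps its aryl group and is now doubly bonded to C3. C6 is a methylene group between C3 and C5. Every hydrogen stays on its carbon.

B: How high is the barrier to this closure?

A: Each number in a solvent rests on single points at the gas-phase geometries, in electronic energy at B3LYP-D3(BJ)/def2-SVP, and is set against the gas phase; the barrier is counted from the minimum at the reactant end of the path; up to 0.5 kcal/mol counts as about the same. For this step the calculation finds a barrier of 6.4 kcal/mol in the gas phase.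

B: In the conductor-like model acetonitrile lowers the barrier by 0.5 kcal/mol and toluene lowers it by 0.3 kcal/mol: both count as about the same as in the gas phase.

A: In SMD acetonitrile lowers the barrier by 0.7 kcal/mol and toluene lowers it by 0.4 kcal/mol: the second counts as about the same as in the gas phase.

B: For each solvent the two continuum models, the conductor-like one and SMD, give barriers within 0.5 kcal/mol of each other.

A: Charges are IAO charges.

B: The labelled atoms are C1, C3, C4, C5, C6 and C8, the ring carbons of the product as drawn; at them C5-C6 forms, C8-C4 and C1-C3 rise to double bonds, and C5-C8, C4-C1 and C3-C6 drop to single bonds.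

A: Signs aside, the labelled atoms bear about as much charge at the transition state as at the reactant end of the path. Take 100 steps computed alike whose labelled atoms bear about as much charge, signs aside, at the transition state: acetonitrile in the conductor-like model lowers the barrier in 46 of them, leaves it about the same in 36 and raises it in 18; this step is among the 36 with about the same barrier; in SMD acetonitrile lowers this step's barrier.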